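Question: how high is the barrier for the addition of `Brc1ccoc1` to `C/C=C/[N+](=O)[O-]`, and what does that number depend on?

Start with the structures as drawn. In the furan `Br[c:2]1[cH:4][cH:9]o[cH:1]1` the ring oxygen is flanked by C1 and C9, and the bromine stands on C2, next to C1. In the nitroalkene `C/[CH:8]=[CH:7]/[N+](=O)[O-]` the nitro group sits on C7 and the methyl group on C8. Two bonds form, C9-C8 and C1-C7. C4-C2 rises to a double bond, while C9-C4, C2-C1 and C8-C7 each drop to a single bond. The reacting atoms form a ring of six atoms at the transition state, which has the endo shape, and the product `C[C@H]1[C@H]([N+](=O)[O-])[C@H]2O[C@@H]1C=C2Br` is a bicycle with an oxygen bridge.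

From these structures the forecaster reasoned that the nitro group makes the alkene a willing partner for the furan. It reasoned that the bromine would take some reactivity from the diene and that the methyl group would add a small cost. The forecaster thought the furan must give up the stabilisation of its ring on the way to the saddle point, so the climb was expected to be that of an activated furan addition. For the reaction energy the forecaster argued that the same loss and the bridged bicycle would limit the release, and that bromine on the new alkene carbon would reduce it a little further.

Now the numbers need a convention: what follows is electronic energy at ωB97M-V/def2-TZVP on geometries from B3LYP-D3(BJ)/def2-SVP in the gas phase wherever nothing else is named, with each barrier counted from the separated molecules. For the saddle point the calculation finds a barrier of 18.4 kcal/mol in electronic energy above the separated molecules at ωB97M-V/def2-TZVP//B3LYP-D3(BJ)/def2-SVP in the gas phase. On the height of the climb: the blind forecast of 17.5 kcal/mol for the barrier in electronic energy above the separated molecules at ωB97M-V/def2-TZVP//B3LYP-D3(BJ)/def2-SVP in the gas phase lies 0.9 kcal/mol under the calculated value and counts as a hit. Across the whole step the computed result is a reaction energy of -15.6 kcal/mol in electronic energy between the separate, relaxed molecules of the two sides at ωB97M-V/def2-TZVP//B3LYP-D3(BJ)/def2-SVP in the gas phase. The blind forecast of -11.0 kcal/mol for the reaction energy in electronic energy between the separate, relaxed molecules of the two sides at ωB97M-V/def2-TZVP//B3LYP-D3(BJ)/def2-SVP in the gas phase lies 4.6 kcal/mol over the calculated value.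

The starting point of the count comes next. The two partners can form a complex, and from there the same saddle point stands at a barrier of 23.2 kcal/mol in electronic energy above the complex of the two partners at ωB97M-V/def2-TZVP//B3LYP-D3(BJ)/def2-SVP in the gas phase. At the level of the geometries, counted from the complex of the two partners the barrier in electronic energy at B3LYP-D3(BJ)/def2-SVP in the gas phase is 7.1 kcal/mol higher than counted from the separated molecules. One caution: in a basis of this size each partner borrows the other's basis functions once the two are close, which lowers the complex and the transition state by a few kcal/mol against the separated molecules (basis-set superposition).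

Then the level of theory. Keeping the structures of the saddle point and of the minima on both sides as B3LYP-D3(BJ)/def2-SVP gave them, the barrier in electronic energy above the separated molecules in the gas phase is 14.5 kcal/mol at B3LYP-D3(BJ)/def2-SVP, 24.1 kcal/mol at B3LYP/6-31G(d), 18.9 kcal/mol at B3LYP-D3(BJ)/def2-TZVP, 14.7 kcal/mol at PBE0-D3(BJ)/def2-TZVP and 18.4 kcal/mol at ωB97M-V/def2-TZVP. Against the geometry's own level, in electronic energy in the gas phase, the change from B3LYP-D3(BJ)/def2-SVP to B3LYP/6-31G(d)//B3LYP-D3(BJ)/def2-SVP raises the barrier, counted from the separated molecules, by 9.6 kcal/mol. With the triple-zeta basis, in electronic energy in the gas phase, the change from B3LYP-D3(BJ)/def2-SVP to B3LYP-D3(BJ)/def2-TZVP//B3LYP-D3(BJ)/def2-SVP raises the barrier, counted from the separated molecules, by 4.4 kcal/mol. With the other hybrid functional, in electronic energy in the gas phase, the change from B3LYP-D3(BJ)/def2-SVP to PBE0-D3(BJ)/def2-TZVP//B3LYP-D3(BJ)/def2-SVP moves the barrier, counted from the separated molecules, by 0.2 kcal/mol, which counts as about the same.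

The medium is the remaining setting. For acetonitrile, going from the gas phase to the SMD (solvation model based on density) continuum model of acetonitrile at B3LYP-D3(BJ)/def2-SVP, in electronic energy, moves the barrier, counted from the separated molecules, by 0.7 kcal/mol, which counts as about the same. For toluene, going from the gas phase to the SMD (solvation model based on density) continuum model of toluene at B3LYP-D3(BJ)/def2-SVP, in electronic energy, moves the barrier, counted from the separated molecules, by 0.3 kcal/mol, which counts as about the same.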